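Here is today's case, with labels on the reacting atoms: `Clc1ccc(-c2cccc([C:7]3=[CH:4][C:1](=[O:9])[C:3](=[O:5])[O:10]3)c2)cc1>>Clc1ccc(-c2cccc([C:7]([CH:4]=[C:1]=[O:9])=[O:10])c2)cc1.[C-:3]#[O+:5]`. The step drawn here, read from left to right, is a loss of carbon monoxide from a furan-2,3-dione to an alpha-oxoketene.

What sits at the reacting atoms? Start with C7. It carries an aryl group: a benzene ring bearing, meta to C7, a second benzene ring with a chlorine para to the link between the two. Its neighbour C4 carries one hydrogen. C1 and C3 are two carbonyl carbons bonded to each other, C1 bearing O9 and C3 bearing O5. O10 is a ring oxygen, bonded to C3 on one side and to C7 on the other. You are looking at a five-membered ring of C7, C4, C1, C3 and O10, with C4-C7 drawn as its carbon-carbon double bond.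

Which bonds have to change? Two bonds break: O10-C3 and C3-C1. C3 leaves the ring with O5 as its one remaining partner, and C3-O5 rises to a triple bond. You can read the departing molecule as carbon monoxide, drawn with a formal negative charge on C3 and a formal positive charge on O5.

And what happens to the atoms that stay? O10 now has C7 as its one partner, and O10-C7 rises to a double bond. C7 is now a ketone carbon bearing the aryl group. C4-C7 drops to a single bond, and C1-C4 rises to a double bond. The ring is gone, and a ketene unit runs from C4 through C1 to O9, with C4 keeping its hydrogen.

Counted from the reactant at its lowest located minimum: electronic energies, gas phase, geometries from B3LYP-D3(BJ)/def2-SVP throughout. 29.5 kcal/mol at M06-2X/def2-TZVP, 28.2 kcal/mol at ωB97M-V/def2-TZVP: this step's barrier moves by -1.3 kcal/mol between the two. Of its class 219 steps are computed alike: for them that move has a median of -1.0 kcal/mol, and eight of ten lie between -1.5 kcal/mol and -0.4 kcal/mol: this step lies inside that span. For a next step of this class computed alike: add the class's median to the barrier at M06-2X/def2-TZVP and allow for 0.6 kcal/mol: so near the sum came to the barrier at ωB97M-V/def2-TZVP in eight of ten or more of these steps. Tried on this step: 28.5 kcal/mol expected, 28.2 kcal/mol found at ωB97M-V/def2-TZVP: off by 0.3 kcal/mol, inside the allowance.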